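On seeing the two structures the forecaster thought of a ring of four atoms closing in one concerted event. Partner A is `C[C:1](Cl)=[C:5]=O`, which bears C1 and C5, and partner B is `[CH2:3]=[O:4]`, which bears C3 and O4. In partner A, C1 carries a methyl group and a chlorine and is double-bonded to C5, and C5 also carries a doubly bonded oxygen. In partner B, C3 is a methylene end double-bonded to O4. Two bonds form, C1-C3 and C5-O4, so a ring of C1, C3, O4 and C5 closes. C1-C5 drops to a single bond, C3-O4 drops to a single bond, and C5 keeps its outer carbonyl oxygen.

The forecaster reasoned that the chlorine on C1 would make C5 distinctly electrophilic. It expected the lone pair of O4 to add to C5 with C3 only starting to approach C1. The forecaster thought C1-C3 should stay long at the transition state since it would have to close an angle and bring two carbons together. It reasoned that C5-O4 would be well on its way by then. The forecaster judged that one bond well along and the other just begun would make the transition state central overall. For the height of the barrier the forecaster reasoned that joining two molecules into one should add an entropy cost to the free energy, and that the chlorine and the small partner B should keep the figure from going further up. It guessed a length for each forming bond and a height for the barrier.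

Turning to the calculation, the path has a single stage. How long are the two forming bonds at the saddle point? Take the new link between the two carbons to begin with. The optimised structures have C1-C3 measuring 1.54 Å at the product end of the path, and C1-C3 measuring 2.22 Å at the transition state. The forecast of 2.35 Å for C1-C3 is 0.13 Å longer than the calculated value and counts as a hit. The link from oxygen to carbon is the other one to measure. Here the computed path has C5-O4 measuring 1.37 Å at the product end of the path, and C5-O4 measuring 1.98 Å at the transition state. The forecast of 1.85 Å for C5-O4 is 0.13 Å shorter than the calculated value and counts as a hit.

A distance alone tells a chemist only part of the story, and bond orders give the other part. The charges are IAO charges and the bond orders are of Wiberg's kind, in the IAO basis, at B3LYP-D3(BJ)/def2-SVP. At the saddle point, the bond order of C1-C3 at the transition state, 0.31, and that of C5-O4, 0.29, are about the same. Of the two drawn double bonds, the calculation shows a bond order of 1.33 for C1-C5 at the transition state and a bond order of 1.48 for C3-O4. How far have the new bonds come on the way to the ring? C1-C3 stands at 32% of its change in bond order, and C5-O4 stands at 27% of its change in bond order. By this measure, the guess that C5-O4 would be well ahead of C1-C3 does not hold. The two forming bonds have made 29% of their change in bond order on average. The blind forecast that the transition state would be central does not hold: this is an early transition state.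

Where does the charge go as the two molecules meet? Partner A has given up 0.10 e of charge at the transition state, and partner B has taken up 0.10 e of charge at the transition state. Atom by atom, the oxygen of partner B shows -0.36 e on O4 at the reactant end of the path, and -0.44 e on O4 at the transition state. The frontier orbitals are worth a look as well. Partner A offers the HOMO of partner A at -6.2 eV at B3LYP-D3(BJ)/def2-SVP, and partner B offers the LUMO of partner B at -1.3 eV at B3LYP-D3(BJ)/def2-SVP. Pairing the orbitals both ways, the gap from the HOMO of partner A to the LUMO of partner B at B3LYP-D3(BJ)/def2-SVP, 5.0 eV, is smaller than the gap from the HOMO of partner B to the LUMO of partner A at B3LYP-D3(BJ)/def2-SVP, 5.4 eV.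

Now for the energies, the part a synthetic chemist reads with the most care. The level is ωB97M-V/def2-TZVP//B3LYP-D3(BJ)/def2-SVP in the gas phase and the energies are given in free energy (low modes after Grimme, 1 M), unless something else is named; a barrier is counted from the separated molecules. From the two partners to the finished ring, the calculation gives a reaction energy of -27.9 kcal/mol in free energy (low modes after Grimme, 1 M) between the separate, relaxed molecules of the two sides at ωB97M-V/def2-TZVP//B3LYP-D3(BJ)/def2-SVP in the gas phase. What does it cost to bend each partner into its saddle-point shape? The electronic distortion energy of partner A at B3LYP-D3(BJ)/def2-SVP in the gas phase, 17.5 kcal/mol, is larger than that of partner B, 5.2 kcal/mol. The 17.5 kcal/mol of electronic energy to distort partner A, the 5.2 kcal/mol of electronic energy to distort partner B and the electronic interaction energy of -6.0 kcal/mol between them add up to the barrier of 16.7 kcal/mol in electronic energy above the separated molecules at B3LYP-D3(BJ)/def2-SVP in the gas phase. The climb that decides how the reaction runs comes out as a barrier in free energy (low modes after Grimme, 1 M) above the separated molecules at ωB97M-V/def2-TZVP//B3LYP-D3(BJ)/def2-SVP in the gas phase that comes to 31.8 kcal/mol. The blind forecast of 30.0 kcal/mol for the barrier in free energy (low modes after Grimme, 1 M) above the separated molecules at ωB97M-V/def2-TZVP//B3LYP-D3(BJ)/def2-SVP in the gas phase lies 1.8 kcal/mol under the calculated value and counts as a hit.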